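Start with the groups at the reacting atoms, and read them off this drawing: `C[C:9](/[CH:4]=[N:1]/c1ccc(-c2ccco2)cc1)=[N+:3]=[N-:2]>>C[c:9]1[cH:4][n:1](-c2ccc(-c3ccco3)cc2)[n:2][n:3]1`. The step drawn here, read from left to right, is a ring closure of an alpha-diazoimine to a 1,2,3-triazole.

What do you have on the left? An open chain. C9 carries a methyl group. The diazo group has N3 as its inner nitrogen, with the positive formal charge, and N2 as its terminal nitrogen, with the negative formal charge. C4 is the imine carbon and bears one hydrogen, and N1 is the imine nitrogen, joined to C4 by a double bond. On N1 sits an aryl group: a benzene ring with a furan ring para to N1. Now follow the chain from N1 through C4 and C9 to N3 and N2. You count five atoms, and the two at its ends are N1 and N2.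

And on the right? One molecule again, this time with a new five-membered ring. Three of its atoms are nitrogens, N1, N2 and N3, and two are carbons, C4 and C9. The right side carries no formal charges.

Which bond is new? N1-N2 forms, and it closes the ring. Which bond is gone? None: every pair of atoms joined on the left is still joined on the right. Write the ring with alternating single and double bonds, and you see three more changes: C4-C9 rises to a double bond, and N1-C4 and C9-N3 each drop to a single bond.

The class is one in which one molecule becomes another; both reaction energies are differences between the minima at the two ends of the path, product side less reactant side; a single level serves throughout, B3LYP-D3(BJ)/def2-SVP in the gas phase, for geometries and harmonic frequencies too. This step has an electronic reaction energy of -20.9 kcal/mol; with zero-point energy it stands at -18.8 kcal/mol: a correction of +2.1 kcal/mol. Zero-point energy is what vibrations hold even at absolute zero; no molecule is gained or lost here, so the correction reflects stiffer or softer vibrations, not more or fewer of them. Across all classes, over 550 computed steps in which one molecule becomes another (none larger than 23 non-hydrogen atoms), the correction has a median of +0.3 kcal/mol, and four in five lie between -1.0 kcal/mol and +2.1 kcal/mol; where no class is known, nothing is added to the electronic reaction energy; keep a margin of 1.8 kcal/mol. Among 38 counted steps of this class the median correction is +2.0 kcal/mol; +2.0 kcal/mol to +2.2 kcal/mol holds four in five; this step's own correction lies inside that range. With the class known, add 2.0 kcal/mol to a further step's electronic reaction energy to get the one with zero-point energy, with a margin of 0.2 kcal/mol, that range's farthest reach from its median; the two margins come from how far the corrections scatter; the error of the level itself is in neither. On this step the coarser rule adds nothing: -20.9 kcal/mol against -18.8 kcal/mol computed, 2.1 kcal/mol apart, outside the coarser rule's margin of 1.8 kcal/mol. With the class's median instead, -20.9 kcal/mol plus 2.0 kcal/mol makes -18.9 kcal/mol, 0.1 kcal/mol away from the computed -18.8 kcal/mol, inside the class's margin of 0.2 kcal/mol; here the class's rule comes nearer.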